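A: Here is the step as drawn: `O=C(/C=C/c1ccc(O)c(c1)O)OC[C@@H]1[C@@H]2[C@H](O)[C@H](O)C[C:2](O1)O2.O=C(OC)[CH:5]=[CH2:6]>>[C@@H]1(O)C[C@@:2]2(O[C@H](COC(/C=C/c3ccc(c(O)c3)O)=O)[C@H]([C@@H]1O)O2)[CH2:6][CH:5]C(=O)OC`

A: The bond to be made is C2-C6, and no bond has to break. C6-C5 falls to a single bond.

B: What sits on the reacting atoms?

A: C2 is the radical carbon of the substrate. It carries two ring oxygens and one ring methylene carbon. C6 is the methylene end of the methyl acrylate, and C5 carries the ester group.

B: And on the product side?

A: C2 has four neighbours there, and the unpaired electron stands on C5, next to the ester group.

B: What class of step is this?

A: In kind, the step is an attack of a carbon radical on an alkene that carries an acceptor group.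

B: Then two questions are open. How close do C2 and C6 stand at the transition state, and what has happened to C6-C5 there?

A: The transition state has C2-C6 of length 2.35 Å in the transition state, beside C6-C5 of length 1.35 Å in the transition state.

B: And what does C6-C5 measure on the two sides of it?

A: The calculation shows C6-C5 measuring 1.32 Å at the reactant end of the path, and a C6-C5 distance of 1.48 Å at the end of the path.

B: What does the new bond measure in the product?

A: The computed structure has C2-C6 at 1.53 Å in the path's last minimum.

B: Now the energies. What do they refer to?

A: For this step, the zero is the complex of the two partners, with gas-phase electronic energy. OrbMol v2 (a neural network potential) yielded both energies and geometries.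

B: How high is the climb?

A: This step has a barrier that comes to 3.5 kcal/mol. The barrier counts from one conformer and arrangement of the partners, and a lower one may exist.

B: And where does the product side stand?

A: The calculation places it at a reaction energy of -30.8 kcal/mol from start to end of the path. The potential approximates ωB97M-V with def2-TZVPD.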